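`CC(C)(c1c(F)c(F)c(F)c(F)c1F)[C:4]#[CH:6].C[S:3][OH:2]`

Two bonds have to be made, C4-H2 and C6-S3, and one has to be broken, O2-H2, in the reaction `CC(C)(c1c(F)c(F)c(F)c(F)c1F)[C:4]#[CH:6].C[S:3][OH:2]>>CC(C)(c1c(F)c(F)c(F)c(F)c1F)/[CH:4]=[CH:6]/[S@:3](C)=[O:2]`. As drawn, from left to right, this step is a syn addition of a sulfenic acid to an alkyne over five centres, giving the vinyl sulfoxide. The five centres are C4, C6, S3, O2 and H2. The alkyne `[CH:6]#[C:4]C(C)(C)c1c(F)c(F)c(F)c(F)c1F` is terminal: C6 is its end carbon and bears one hydrogen, while C4 is its inner carbon and bears a quaternary carbon. That quaternary carbon carries two methyl groups and a pentafluorophenyl ring, a six-membered ring with fluorine on each of its five free positions. The acid `C[S:3][OH:2]` is methanesulfenic acid: S3 carries a methyl group and O2, and O2 carries H2. Each bond that forms joins an alkyne carbon to an atom of the acid, and the bond that breaks lies inside the acid. In the product `C[S@:3](=[O:2])/[CH:6]=[CH:4]/C(C)(C)c1c(F)c(F)c(F)c(F)c1F`, C4 bears the former H2 and C6 bears S3. The C4-C6 bond, drawn triple in the alkyne, is drawn double here, with S3 and the quaternary carbon trans across it. O2 has lost its hydrogen and is drawn doubly bonded to S3, which is a stereocentre. One level throughout, B3LYP-D3(BJ)/def2-SVP, gas phase, geometries and harmonic frequencies included; in this class two molecules meet at the saddle point; each barrier is taken from the separated molecules. A barrier with zero-point energy is the electronic barrier plus the change in the energy that vibrations retain at absolute zero. The correction of -1.3 kcal/mol carries this step's electronic barrier, 6.5 kcal/mol, to the barrier with zero-point energy, 5.2 kcal/mol. Over 338 counted steps of the class: a median correction of -1.3 kcal/mol, -1.6 kcal/mol to -0.7 kcal/mol for four in five; this step's correction lies inside that range. With only the electronic barrier of a further step in hand: take off 1.3 kcal/mol, keep 0.6 kcal/mol as margin; at least four of five counted steps lay inside. For this step the median correction gives 5.2 kcal/mol, the computed barrier 5.2 kcal/mol: a gap of 0.0 kcal/mol, inside the margin.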